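The forecaster thought first of the two drawn structures as one ring and one open chain. The step runs like this: `Clc1ccc([C:5]2=[CH:7][CH2:1][S:6][CH:3]=[CH:8]2)cc1>>Clc1ccc(/[C:5]([CH:7]=[CH2:1])=[CH:8]/[CH:3]=[S:6])cc1`. The forecaster pictured electrons moving around six atoms in a single concerted move. The step drawn here, read from left to right, is a six-electron ring opening of a 2H-thiopyran, in which the bond from sulfur to the saturated ring carbon breaks, to an open-chain thiocarbonyl compound with a cis middle double bond.

I read the ring myself. Six atoms: C5, C7, C1, S6, C3, C8. C1 is the saturated carbon, a methylene end bonded to S6. The para-chlorophenyl group sits on C5. The ring has two double bonds as drawn, C7-C5 and C8-C3. S6-C1 breaks. In the open chain, C1-C7 rises to a double bond, C5-C8 rises to a double bond, and S6-C3 rises to a double bond. C7-C5 drops to a single bond. C8-C3 drops to a single bond. I commit to that reading and go on.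

I follow the forecaster's energy argument next. The forecaster reasoned that the opening costs the ring. It reasoned that a thioether becomes a thiocarbonyl with a weak carbon-sulfur pi bond. It thought the gain would be only a terminal alkene and some conjugation. The forecaster concluded that the step should be endothermic. The forecaster inferred that the transition state should lie on the product side, with the carbon-sulfur bond largely broken. The forecaster reasoned that a long, soft carbon-sulfur bond should stretch at lower cost than a carbon-carbon bond. It expected the delocalised six-electron transition state to keep the barrier in check. The forecaster concluded with a figure for the barrier, a figure for the stretched S6-C1 and a late transition state.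

Now I turn to the calculation. Unless something else is named, barriers are counted from the reactant at its lowest located minimum and given in electronic energy, in the gas phase, at ωB97M-V/def2-TZVP//B3LYP-D3(BJ)/def2-SVP. The climb comes out as a barrier of 32.8 kcal/mol at ωB97M-V/def2-TZVP//B3LYP-D3(BJ)/def2-SVP in the gas phase, in electronic energy, above the reactant at its lowest located minimum. The blind forecast of 28.0 kcal/mol for the barrier in electronic energy above the reactant at its lowest located minimum at ωB97M-V/def2-TZVP//B3LYP-D3(BJ)/def2-SVP in the gas phase proved 4.8 kcal/mol too low.

I look at the far end of the step. The product `C=C/C(=C\C=S)c1ccc(Cl)cc1` comes with a 19.7 kcal/mol reaction energy at ωB97M-V/def2-TZVP//B3LYP-D3(BJ)/def2-SVP in the gas phase, in electronic energy, between the reactant and the product, each at its lowest located minimum. I trace the route between the two ends. The path has a single stage.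

Next, the geometry and the electrons. By bond order is meant the Wiberg bond order in the IAO basis, by charge the IAO charge, at B3LYP-D3(BJ)/def2-SVP. The breaking bond starts with S6-C1 measuring 1.84 Å at the reactant end of the path. The optimised saddle point has S6-C1 measuring 2.63 Å at the transition state. The forecast of 2.40 Å for S6-C1 proved 0.23 Å too short.

I go around the ring. The breaking bond keeps an S6-C1 bond order of 0.28. Alongside it stand an S6-C3 bond order of 1.59, a C1-C7 bond order of 1.61 and a C5-C8 bond order of 1.42. The remaining two ring bonds show a C7-C5 bond order of 1.26 and a C8-C3 bond order of 1.35.

What about the two atoms of the breaking bond? S6 carries a charge of 0.18 e on S6 at the reactant end of the path, and C1 carries a charge of -0.32 e on C1. Moving along the path, S6 has a charge of -0.03 e on S6 at the transition state, and C1 has a charge of -0.21 e on C1.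

How far along has the breaking bond come? S6-C1 has covered 78% of the way to its product bond order. The blind forecast that the transition state would be late holds: this is a late transition state.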